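`c1ccc([C:7]#[N+:6][CH2-:5])cc1.FC(F)[C:1]#[CH:3]`

Look first at the two partners as drawn. A phenyl ring stands on C7, which has a triple bond to the positively charged N6, and N6 is joined to C5, a methylene end with the negative charge. In the alkyne, C1 bears the difluoromethyl group and C3 bears a hydrogen. The reaction as drawn is `c1ccc([C:7]#[N+:6][CH2-:5])cc1.FC(F)[C:1]#[CH:3]>>FC(F)[C:1]1=[CH:3][CH2:5][N:6]=[C:7]1c1ccccc1`. As drawn, from left to right, this step is a 1,3-dipolar cycloaddition of a nitrile ylide to an alkyne. C7-C1 and C5-C3 are the new bonds. The product holds a five-membered ring with an imine and a carbon-carbon double bond.

How easily should these two partners combine? The forecaster reasoned that the reactivity of a nitrile ylide was set by its high-lying filled orbital. It expected the difluoromethyl group on C1 to pull electron density from the alkyne and strengthen that interaction. It expected the phenyl group on C7 to temper the dipole somewhat. Bending the linear dipole and the alkyne should cost some energy. The forecaster judged the barrier from a highly reactive dipole set against a moderately activated alkyne.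

For the whole step, the forecaster reasoned that nitrile ylides ranked among the most energetic dipoles, and it expected a strong release of energy. The forecaster thought that a cyclic imine product would cap that release. It still expected the two new sigma bonds to outweigh that cap.

What follows is electronic energy at ωB97M-V/def2-TZVP on geometries from B3LYP-D3(BJ)/def2-SVP in the gas phase wherever nothing else is named, with each barrier counted from the separated molecules. For this step the calculation finds a barrier in electronic energy above the separated molecules at ωB97M-V/def2-TZVP//B3LYP-D3(BJ)/def2-SVP in the gas phase that comes to 2.8 kcal/mol. The blind forecast of 7.0 kcal/mol for the barrier in electronic energy above the separated molecules at ωB97M-V/def2-TZVP//B3LYP-D3(BJ)/def2-SVP in the gas phase came out 4.2 kcal/mol too high.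

Every molecule keeps some vibrational energy even when it is as cold as it can get. With that term included, the step has a barrier in electronic energy with zero-point energy above the separated molecules at ωB97M-V/def2-TZVP//B3LYP-D3(BJ)/def2-SVP in the gas phase that comes to 3.8 kcal/mol. Enthalpy comes next, with a barrier in enthalpy above the separated molecules at ωB97M-V/def2-TZVP//B3LYP-D3(BJ)/def2-SVP in the gas phase that comes to 3.4 kcal/mol. Turning to free energy, the step carries a barrier in free energy (harmonic, 1 atm) above the separated molecules at ωB97M-V/def2-TZVP//B3LYP-D3(BJ)/def2-SVP in the gas phase that comes to 16.4 kcal/mol. Another treatment of the low modes gives a barrier in free energy (low modes after Grimme, 1 atm) above the separated molecules at ωB97M-V/def2-TZVP//B3LYP-D3(BJ)/def2-SVP in the gas phase that comes to 17.1 kcal/mol. Switching the standard state gives a barrier in free energy (harmonic, 1 M) above the separated molecules at ωB97M-V/def2-TZVP//B3LYP-D3(BJ)/def2-SVP in the gas phase that comes to 14.5 kcal/mol. With both changes in place, the step shows a barrier in free energy (low modes after Grimme, 1 M) above the separated molecules at ωB97M-V/def2-TZVP//B3LYP-D3(BJ)/def2-SVP in the gas phase that comes to 15.2 kcal/mol.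

Every count so far has started from the separated molecules. The partners also form a complex at the reactant end of the path, and that minimum is a starting point of its own. Counted from there, the step has a barrier in electronic energy above the complex of the two partners at ωB97M-V/def2-TZVP//B3LYP-D3(BJ)/def2-SVP in the gas phase that comes to 6.9 kcal/mol. In free energy, that same starting point gives a barrier in free energy (harmonic, 1 M) above the complex of the two partners at ωB97M-V/def2-TZVP//B3LYP-D3(BJ)/def2-SVP in the gas phase that comes to 9.7 kcal/mol. The other low-mode treatment gives a barrier in free energy (low modes after Grimme, 1 M) above the complex of the two partners at ωB97M-V/def2-TZVP//B3LYP-D3(BJ)/def2-SVP in the gas phase that comes to 8.6 kcal/mol.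

Where does the step lead? The path ends with a reaction energy of -96.0 kcal/mol in electronic energy between the minima at the two ends of the path at ωB97M-V/def2-TZVP//B3LYP-D3(BJ)/def2-SVP in the gas phase. The same path also shows a reaction energy of -91.4 kcal/mol in electronic energy between the minima at the two ends of the path at B3LYP-D3(BJ)/def2-SVP in the gas phase. The two sides show a reaction energy of -100.2 kcal/mol in electronic energy between the separate, relaxed molecules of the two sides at ωB97M-V/def2-TZVP//B3LYP-D3(BJ)/def2-SVP in the gas phase. On the energy of the whole step, the blind forecast of -63.0 kcal/mol for the reaction energy in electronic energy between the separate, relaxed molecules of the two sides at ωB97M-V/def2-TZVP//B3LYP-D3(BJ)/def2-SVP in the gas phase came out 37.2 kcal/mol too high.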